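The bonds to be made and broken can be read from the reaction as drawn, `CCO[C:5]1=[C:9](OC)[C@H:6]2CC[C@@H:8]1[C:1]2=[O:4]>>CCO[C:5]1=[CH:8]CC[CH:6]=[C:9]1OC.[C-:1]#[O+:4]`. As drawn, from left to right, this step is a cheletropic loss of carbon monoxide from a cyclic ketone to a diene. On the left stands one molecule, a bicyclic ketone. Its six-membered carbon ring runs through C5, C9, C6, two methylene carbons and C8, and the carbonyl carbon C1 bridges C6 and C8, with O4 as the carbonyl oxygen. C5 and C9 share the ring's double bond; C5 carries an ethoxy group and C9 a methoxy group. C6 and C8 each carry one hydrogen and are drawn as stereocentres. On the right stand two molecules: a six-membered carbon ring with two double bonds, and carbon monoxide. C6-C1 and C8-C1 break, and C1 leaves with O4 as carbon monoxide. C1-O4, drawn double in the ketone, is drawn triple in carbon monoxide, where C1 bears a formal negative charge and O4 a formal positive one. C6-C9 rises to a double bond, and C5-C8 rises to a double bond. C9-C5 drops to a single bond, and it links the two new double bonds of the diene. In the diene, neither C6 nor C8 is a stereocentre. The energies are electronic, in the gas phase; the geometries come from B3LYP-D3(BJ)/def2-SVP and stay the same at both levels; each reaction energy is taken between the separate, relaxed molecules of the two sides. From B3LYP-D3(BJ)/def2-SVP to ωB97M-V/def2-TZVP this step's reaction energy goes from 7.1 kcal/mol to 3.0 kcal/mol; the shift is -4.1 kcal/mol. Among the 454 steps counted for this class, the shift has a median of -4.6 kcal/mol, eight of ten from -6.5 kcal/mol to -3.4 kcal/mol; among those counted, this step lies inside that span. With a further step of this class in hand, its reaction energy at B3LYP-D3(BJ)/def2-SVP less 4.6 kcal/mol stands for the one at ωB97M-V/def2-TZVP, give or take 1.9 kcal/mol, as far as that span reaches from the median; that margin is on the change of level alone. Worked on this step, 7.1 kcal/mol less 4.6 kcal/mol makes 2.5 kcal/mol; at ωB97M-V/def2-TZVP the calculation gives 3.0 kcal/mol, a gap of 0.5 kcal/mol, inside the margin.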